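The question: for the step `C/[N:8]=[C:1](\C)[O:7][c:6]1cccc(C(=O)C(F)(F)F)c1>>C[N:8]([C:1](C)=[O:7])[c:6]1cccc(C(=O)C(F)(F)F)c1`, how high is the barrier, and how do the bonds change along the path?

In the reactant, N8 carries a methyl group and is double-bonded to C1. C1 carries a second methyl group and a single bond to O7. O7 is joined to C6 of a benzene ring, and a trifluoroacetyl group sits on that ring meta to C6. Comparing the two sides, C6-N8 forms and C6-O7 breaks, while O7-C1 rises to a double bond and C1-N8 drops to a single bond. So the ring moves from O7 to N8, and both methyl groups stay where they are. The step drawn here, read from left to right, is a Chapman rearrangement.

From the structures alone, one would expect the transition state to be costly. N8 should have to reach C6 through a cyclic arrangement of N8, C1, O7 and C6, and the ring should take on partial cyclohexadienyl character. The forecaster reasoned that the electron acceptor on the ring would let C6-N8 develop while C6-O7 was still largely intact. The forecaster pictured a path in two stages that would pass through a region resembling a spiro anionic adduct. The transition state should sit near the middle of the path, with both partial bonds present.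

What follows is electronic energy at B3LYP-D3(BJ)/def2-SVP in the gas phase wherever nothing else is named, with each barrier counted from the minimum at the reactant end of the path. By bond order is meant the Wiberg bond order in the IAO basis, by charge the IAO charge.

The bonds to look at on the way up are C6-N8 and C6-O7, and at 26% of the stretch of the path in which the bonds change the electronic energy at B3LYP-D3(BJ)/def2-SVP in the gas phase is 32.4 kcal/mol above the minimum at the reactant end of the path, with C6-N8 at 1.98 Å (bond order 0.25), C6-O7 at 1.52 Å (0.82).

Where does the transition state lie? The transition state comes at 42% of the stretch of the path in which the bonds change. The blind forecast that the transition state would be central holds: judged by how far the bond changes have come, the transition state is central.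

For the height of this saddle point, the calculation gives a barrier in electronic energy above the minimum at the reactant end of the path at B3LYP-D3(BJ)/def2-SVP in the gas phase that comes to 38.9 kcal/mol. Beside it stands a barrier in electronic energy above the minimum at the reactant end of the path at ωB97M-V/def2-TZVP//B3LYP-D3(BJ)/def2-SVP in the gas phase that comes to 39.2 kcal/mol. The blind forecast of 38.0 kcal/mol for the barrier in electronic energy above the minimum at the reactant end of the path at B3LYP-D3(BJ)/def2-SVP in the gas phase was 0.9 kcal/mol too low, which counts as a hit.

In what sequence do C6-N8 and C6-O7 change? The blind forecast that C6-N8 would change before C6-O7 along the path stays open: the calculation does not settle it. Now the shape of the path: the forecast that the path would run in two stages does not hold: the path runs in one stage.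

Then C6-O7 is the bond to look at, and at 96% of the stretch of the path in which the bonds change the electronic energy at B3LYP-D3(BJ)/def2-SVP in the gas phase is 4.0 kcal/mol below the minimum at the reactant end of the path, with C6-N8 at 1.46 Å (bond order 0.96), C6-O7 at 2.31 Å (0.03). The point at 96% of that stretch is not the path's end: its energy stands 15.3 kcal/mol above the minimum at the product end of the path. The step has a -19.3 kcal/mol reaction energy in electronic energy between the minima at the two ends of the path at B3LYP-D3(BJ)/def2-SVP in the gas phase.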